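What bonds change in the step `C[C:2]1(C)[CH2:7][C:3](=O)[N:1]1c1ccccc1F>>C[C:2](C)=[CH2:7].O=[C:3]=[N:1]c1ccccc1F`, how high is its barrier, and what margin does that barrier give for a further step of its class?

Two methyl groups sit on C2, and that carbon bears no hydrogen. Its neighbour in the ring, C7, is a methylene carbon with two hydrogens. C3 is a carbonyl carbon, joined to C7 on one side and to N1 on the other. N1 is an amide nitrogen that bears no hydrogen: its three bonds go to C3, to C2 and to an aromatic ring, and that ring carries a fluorine on the carbon next to the one bonded to N1. The atoms N1, C2, C7 and C3 make up a four-membered ring.

As drawn, from left to right, this step is a [2+2] cycloreversion of a beta-lactam to an alkene and an isocyanate.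

Two ring bonds break, C7-C3 and C2-N1, and the drawn molecule comes apart into two molecules. In the alkene, C7-C2 rises to a double bond, with C7 as a methylene end. In the isocyanate, N1-C3 rises to a double bond, and C3 now bears two double bonds, one to oxygen and one to N1.

In this class one molecule passes through the saddle point; level, geometries and harmonic frequencies: B3LYP-D3(BJ)/def2-SVP; an ideal gas, 298.15 K, 1 atm; barriers count from the reactant at its lowest located minimum.

To reach a free energy of activation the electronic barrier is corrected for zero-point energy, for thermal enthalpy and, through minus the temperature times its change, for entropy.

This step's barrier: 46.1 kcal/mol in electronic energy, 41.1 kcal/mol in free energy; the correction is -5.0 kcal/mol.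

Among 46 steps of this class the correction runs from -4.8 kcal/mol to -2.3 kcal/mol in four cases of five, with -3.9 kcal/mol as its median; the step told here lies under that range.

The rule to carry over: electronic barrier less 3.9 kcal/mol gives the barrier in free energy, within 1.6 kcal/mol for at least four in five counted steps.

46.1 kcal/mol less 3.9 kcal/mol leaves 42.2 kcal/mol; computed: 41.1 kcal/mol; the gap, 1.1 kcal/mol, lies inside the margin; the margin is the longer of that range's two sides from the median, so a step beyond the end nearer the median can still lie inside it.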